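We begin with the bonds, so let us put the step on the board: `CC1=C[C@H]2[C@@H](CC=C(C)C2)[C@H](/C=C/C=C(\C)[C@@H](O)[CH:3]C)[C@@H]1/C(=C/C)C.N#C[CH:9]=[CH2:5]>>[CH2:5]([C@@H:3]([C@H](O)/C(C)=C/C=C/[C@@H]1[C@H](/C(=C/C)C)C(C)=C[C@H]2[C@H]1CC=C(C2)C)C)[CH:9]C#N`. One bond has to be made, C3-C5, and none is drawn as breaking. C5-C9 becomes a single bond. As drawn, the step is an attack of a carbon radical on an alkene that bears an acceptor group.

Now let us look at what sits on the reacting atoms. C3 is the radical carbon of the substrate; it carries a methyl group and is joined to the carbon that bears the hydroxyl group. Beyond that carbon, a diene chain runs out to two fused six-membered rings, and no bond there is drawn as changing. In the acrylonitrile, C5 is the methylene end of the alkene and C9 carries the cyano group. In the product, the radical carbon is C9, right beside that cyano group.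

So what do we ask of the transition state? How close have C3 and C5 come there? And how much has C5-C9 stretched? The optimised transition state has C3-C5 measuring 2.35 Å in the transition state and C5-C9 at 1.35 Å in the transition state. Beside that picture we can set the reactant, which has a C5-C9 separation of 1.33 Å at the reactant end. The product has C3-C5 of length 1.53 Å at the product end and C5-C9 at 1.49 Å at the path's product end.

How high is the climb, then, and where does the step finish? For the energies, we take the setting: gas-phase electronic energy, with barriers measured from the complex of the two partners. The neural network potential OrbMol v2 yielded both energies and geometries. This step carries a barrier that comes to 4.0 kcal/mol. On the product side we have a -31.4 kcal/mol reaction energy between the path's two minima. The barrier starts from one conformer and arrangement of the partners, and a lower one is not ruled out. The potential aims to copy ωB97M-V with def2-TZVPD.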